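`FC(F)(F)c1ccc([C:3]#[N+:6][N-:4][C:9](c2ccccc2)=[O:8])cc1`

On the left side of the reaction, C3 carries a benzene ring with a trifluoromethyl group para to it, while C9 carries an unsubstituted phenyl ring and the oxygen O8: `FC(F)(F)c1ccc([C:3]#[N+:6][N-:4][C:9](c2ccccc2)=[O:8])cc1>>FC(F)(F)c1ccc(-[c:3]2[o:8][c:9](-c3ccccc3)[n:4][n:6]2)cc1`. The step drawn here, read from left to right, is a ring closure of an N-acyl nitrile imine to a 1,3,4-oxadiazole. The reactant, `[O:8]=[C:9]([N-:4][N+:6]#[C:3]c1ccc(C(F)(F)F)cc1)c1ccccc1`, is an open-chain molecule whose reacting unit runs from C3 through N6 and N4 to C9, with O8 as a terminal atom on C9. C3 is joined to N6 by a triple bond. N6 bears a formal positive charge and N4 a formal negative charge, which leaves the molecule neutral overall. N4 is bonded to the carbonyl carbon C9, and the carbonyl group C9-O8 is drawn as a double bond. The product, `FC(F)(F)c1ccc(-[c:3]2[n:6][n:4][c:9](-c3ccccc3)[o:8]2)cc1`, is a five-membered ring bearing two aryl groups and no formal charges. In this ring, O8 stands between C3 and C9, and the two nitrogens N4 and N6 are neighbours. One new bond appears on the product side, C3-O8, which closes the ring. No bond between two atoms is gone. With the ring written in alternating single and double bonds, C9-O8 drops to a single bond and N4-C9 rises to a double bond. C3-N6 changes from a triple bond in the reactant to a ring bond in the product, and the two formal charges are gone. C3 has two neighbours in the reactant and three in the product. O8 has one neighbour in the reactant and two in the product. Electronic energies in the gas phase are used throughout; the two levels differ in how the energy is computed, not in the structures: the geometries are those of B3LYP-D3(BJ)/def2-SVP; each reaction energy is taken between the reactant and the product, each at its lowest located minimum. At M06-2X/def2-TZVP this step's reaction energy is -38.6 kcal/mol; at ωB97M-V/def2-TZVP it is -41.9 kcal/mol: a shift of -3.3 kcal/mol. Within the class, over 134 counted steps, shifts run from -3.6 kcal/mol to -3.1 kcal/mol in eight cases of ten, with a median of -3.3 kcal/mol; this step, one of those counted, lies inside that span. Given a further step of the class, the class's rule gives that step's reaction energy at ωB97M-V/def2-TZVP as the one at M06-2X/def2-TZVP less 3.3 kcal/mol, usually to within 0.3 kcal/mol (how far that span reaches from its median); such a margin covers the move from one level to the other and says nothing of the error left at the second. On this step -38.6 kcal/mol less 3.3 kcal/mol gives -41.9 kcal/mol, which is the value computed at ωB97M-V/def2-TZVP to the tenth.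

How often such an estimate holds was counted on some computed cases of the class; for further cases it may hold less often.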